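Which bonds have to be made, and which have to change, between the labelled atoms of `CC(=O)[N-:8][N+:5](C)=[CH2:1].c1cc([C:9]#[CH:6])ccn1>>CC(=O)[N:8]1[N:5](C)[CH2:1][C:9](c2ccncc2)=[CH:6]1`? The step drawn here, read from left to right, is a 1,3-dipolar cycloaddition of an azomethine imine to an alkyne. The bonds to be made are C1-C9 and N8-C6, and both are new on the product side. No bond is gone outright. C1-N5, a double bond in the azomethine imine, drops to a single bond. C9-C6, a triple bond in the alkyne, becomes a double bond in the product. The azomethine imine is a neutral molecule with two formal charges, the negative one on N8 and the positive one on N5. N8 bears an acetyl group and N5 bears a methyl group. C1 is a methylene end with two hydrogens. The other reactant is a pyridine with the triple bond attached at the ring position opposite the ring nitrogen. C9 is the alkyne carbon that bears this ring, and C6 is the terminal carbon with its hydrogen. The new bonds pair the methylene end with the ring-bearing carbon and the acetyl-bearing nitrogen with the terminal carbon. The product is one neutral molecule in which N5 and N8 carry no formal charge. Its new ring has five members: three carbons and two adjacent nitrogens. Throughout this class two molecules become one; each reaction energy is the difference between the separate, relaxed molecules of the two sides: what the product side has, less what the reactant side has; the level is B3LYP-D3(BJ)/def2-SVP in the gas phase, for geometries and harmonic frequencies too. This step has an electronic reaction energy of -67.2 kcal/mol; with zero-point energy it stands at -62.8 kcal/mol: a correction of +4.4 kcal/mol. Zero-point energy is what vibrations hold even at absolute zero; two molecules end as one, so free motion has turned into further vibrations, and the product side holds more zero-point energy. Over all 22,029 computed steps in which two molecules become one, whatever their class, none larger than 28 non-hydrogen atoms, the median of the corrections is +4.5 kcal/mol and four in five fall between +3.4 kcal/mol and +5.6 kcal/mol; for a step whose class is not counted, that gives: electronic reaction energy plus 4.5 kcal/mol, margin 1.1 kcal/mol. That margin comes from the classes counted, most of them cycloadditions, and holds less often outside them. The 137 steps counted for this class have their median correction at +4.4 kcal/mol, and four in five of the corrections lie between +4.0 kcal/mol and +4.7 kcal/mol; this step's own correction lies inside that range. The reaction energy with zero-point energy of a further step of this class is estimated by its electronic reaction energy plus 4.4 kcal/mol, the margin being 0.4 kcal/mol, as far as that range reaches from the median; neither margin says how accurate a reaction energy is at this level: each measures the spread of the correction. This step by the coarser rule: -62.7 kcal/mol, against -62.8 kcal/mol from the calculation, a gap of 0.1 kcal/mol, inside that rule's margin of 1.1 kcal/mol. The class's rule on this step: -67.2 kcal/mol plus 4.4 kcal/mol gives -62.8 kcal/mol, which is the computed value to the tenth; on this step the class's rule is the closer of the two.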